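Let us stand at the reactant end of the path, where every bond is still as drawn, and simply read what is on the board. One partner is `Cl[C:7]#[N+:8][O-:3]`: a chlorine on C7, then C7, N8 and O3 in a row, with the positive formal charge on N8 and the negative one on O3. The other partner is `COC(=O)[C:2](Cl)=[CH2:9]`: an alkene whose carbon C2 carries both a chlorine and the methyl ester group, while C9 is a plain methylene end. The product is `COC(=O)[C@@:2]1(Cl)[C:7](Cl)=[N:8][O:3][CH2:9]1`, a five-membered ring that holds C2, C7, N8, O3 and C9.

Now we list what has to happen. C7-C2 forms, and O3-C9 forms. The triple bond C7-N8 drops to a double bond, and the double bond C2-C9 drops to a single bond. At the saddle point the reacting atoms form a ring of five atoms.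

So we write our questions on the side of the board. Where on the path does the transition state lie? How long are the two new bonds there, and has one of them come further than the other? How high is the climb? And does the path pause anywhere on its way to the ring?

Two conventions before we walk. For the energies, barriers are counted from the complex of the two partners; unless something else is named they are given in electronic energy, in the gas phase, at B3LYP-D3(BJ)/def2-SVP. For the electronic bookkeeping, the charges are IAO charges and the bond orders are of Wiberg's kind, in the IAO basis.

We take the last question at once, as it tells us how many stations we need: the path has a single stage. That leaves one summit to find, and the transition state lies at 33% of the stretch of the path in which the bonds change. At that station we look at the two gaps across which the partners meet, the carbon-carbon one and the oxygen-carbon one. In the optimised path, at 33% of the stretch of the path in which the bonds change the electronic energy at B3LYP-D3(BJ)/def2-SVP in the gas phase is 11.1 kcal/mol above the complex of the two partners, with C7-C2 at 2.29 Å (bond order 0.24), O3-C9 at 2.21 Å (0.27). Which of the two contacts has come further here? By the computed bond orders, O3-C9 and C7-C2 are about equally far along at the transition state. As for the character of this summit, judged by how far the bond changes have come, the transition state is early.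

The height deserves its own line on the board. The path's own summit corresponds to a barrier of 11.1 kcal/mol in electronic energy above the complex of the two partners at B3LYP-D3(BJ)/def2-SVP in the gas phase. Single-point energies on the same geometries yield a barrier of 13.7 kcal/mol in electronic energy above the complex of the two partners at ωB97M-V/def2-TZVP//B3LYP-D3(BJ)/def2-SVP in the gas phase.

Next we ask at which stations the two new bonds pass their midpoints. For the carbon-carbon bond, C7-C2 is half changed at 53% of the stretch of the path in which the bonds change. For the oxygen-carbon bond, O3-C9 is half changed at 51% of that stretch.

Finally we walk to the product end and look at the same two distances once more, now as edges of the ring, and at the energy beside them: at 97% of the stretch of the path in which the bonds change the electronic energy at B3LYP-D3(BJ)/def2-SVP in the gas phase is 33.3 kcal/mol below the complex of the two partners, with C7-C2 at 1.61 Å (bond order 0.91), O3-C9 at 1.58 Å (0.87).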